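`C[C:5](=O)[NH:4][CH2:6][NH2:7]`

Take the bonds that have to be made and broken: C5-N7 has to be made, N4-C5 and C6-N7 have to be broken, and you find all of them in `C[C:5](=O)[NH:4][CH2:6][NH2:7]>>[NH:4]=[CH2:6].C[C:5](=O)[NH2:7]`. A class here gathers steps in which the same bonds change; in this step a carbon-nitrogen bond forms, two carbon-nitrogen bonds break and a carbon-nitrogen single bond becomes a double bond; its fellow members are steps that start from one molecule, from a public data set, recomputed here. For the class it counts which bonds change and which of them share an atom, nothing else in the molecule; no member has more than 10 non-hydrogen atoms. What is this reactant? It is one open-chain molecule, with an acetyl group and an aminomethyl group on the same nitrogen, N4. C5 is the carbonyl carbon and bears the oxygen and a methyl group. N4 bears one hydrogen and links C5 to C6. C6 is a methylene carbon, and N7 is the amino nitrogen at the end of the chain, with its two hydrogens. Where does N7 end up? On C5, the carbon on the far side of N4. At the saddle point the reacting atoms C5, N4, C6 and N7 form a ring of four atoms. And what is new in the products? C6-N4 rises to a double bond, and the one molecule has become two: methanimine, in which N4 bears C6 as its sole heavy neighbour, and acetamide, in which C5 bears N7 in place of N4. Electronic energies in the gas phase, barriers from the minimum at the reactant end of the path; both levels on geometries from B3LYP-D3(BJ)/def2-SVP. At B3LYP/def2-SVP this step's barrier is 69.4 kcal/mol, at B3LYP-D3(BJ)/def2-SVP 68.1 kcal/mol: a move by -1.3 kcal/mol. That move has a median of -0.7 kcal/mol in its class (162 steps computed alike) and runs from -1.6 kcal/mol to +0.2 kcal/mol in eight of ten: this step lies inside that span. The class's median move, -0.7 kcal/mol, is smaller than the allowance, so it is the allowance that counts; the barrier at B3LYP-D3(BJ)/def2-SVP of a next step computed alike is estimated by its barrier at B3LYP/def2-SVP with the class's median added, give or take 0.9 kcal/mol: of the steps counted, eight of ten or more bear that out. If nothing is added, this step's barrier at B3LYP/def2-SVP is 1.3 kcal/mol off the one at B3LYP-D3(BJ)/def2-SVP; with the median added the sum reads 68.7 kcal/mol and misses by 0.6 kcal/mol: within the allowance. This step is itself among the 162 steps counted.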